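The forecaster could see the two structures and the bonds that change, and it could see no number of the calculation. Partner A is `[CH4:1]`, which bears C1 and H1, and partner B is `[H]/[N:9]=[C:5](C)/[C:7](N)=[CH:3]\C`, which bears C3, C5, C7 and N9. In partner B, N9 is doubly bonded to C5, which carries a methyl group; C5 is joined by a single bond to C7, which carries an amino group; and C7 is doubly bonded to C3, which carries another methyl group. The step moves H1 from C1 to N9 and joins C1 to C3. C3-C1 and N9-H1 form, C1-H1 breaks, C5-N9 drops to a single bond, C7-C5 rises to a double bond, and C3-C7 drops to a single bond. The reacting atoms N9, C5, C7, C3, C1 and H1 make up a ring of six atoms at the transition state.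

The forecaster reasoned that partner A would be a very poor reaction partner, since its C1-H1 bond was strong and nonpolar. It thought that no neighbouring group would activate that bond and that the methyl fragment would find no stabilisation. The forecaster thought that the amino group on C7 and the lone pair on N9 would help. It concluded that this help could not pay for stretching an unactivated bond of that kind. The barrier was expected to be of the order seen for uncatalysed alkane activation by closed-shell organic partners. The forecaster reasoned that carbon-carbon bond making would trail hydrogen transfer, so it expected the new carbon-carbon bond to be far from formed at the transition state. H1 was expected to sit roughly midway between C1 and N9. The forecaster judged the reaction to be roughly thermoneutral to mildly exothermic, so it expected a central transition state.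

What follows is electronic energy at ωB97M-V/def2-TZVP on geometries from B3LYP-D3(BJ)/def2-SVP in the gas phase wherever nothing else is named, with each barrier counted from the complex of the two partners. The frontier orbitals come next. Partner A has the HOMO of partner A at -10.6 eV at B3LYP-D3(BJ)/def2-SVP and the LUMO of partner A at 1.9 eV at B3LYP-D3(BJ)/def2-SVP. Partner B has the HOMO of partner B at -5.5 eV at B3LYP-D3(BJ)/def2-SVP and the LUMO of partner B at -0.6 eV at B3LYP-D3(BJ)/def2-SVP. The gap from the HOMO of partner A to the LUMO of partner B at B3LYP-D3(BJ)/def2-SVP, 10.0 eV, is larger than the gap from the HOMO of partner B to the LUMO of partner A at B3LYP-D3(BJ)/def2-SVP, 7.5 eV.

Reaching the saddle point costs each partner energy, and the two distorted partners then interact. The 41.8 kcal/mol of electronic energy to distort partner A, the 27.3 kcal/mol of electronic energy to distort partner B and the electronic interaction energy of -17.4 kcal/mol between them add up to the barrier of 51.7 kcal/mol in electronic energy above the separated molecules at B3LYP-D3(BJ)/def2-SVP in the gas phase. For the step as the partners meet it, the calculation arrives at a barrier in electronic energy above the complex of the two partners at ωB97M-V/def2-TZVP//B3LYP-D3(BJ)/def2-SVP in the gas phase that comes to 57.8 kcal/mol. The blind forecast of 58.0 kcal/mol for the barrier in electronic energy above the complex of the two partners at ωB97M-V/def2-TZVP//B3LYP-D3(BJ)/def2-SVP in the gas phase was 0.2 kcal/mol too high, which counts as a hit. The whole step comes with a -11.2 kcal/mol reaction energy in electronic energy between the minima at the two ends of the path at ωB97M-V/def2-TZVP//B3LYP-D3(BJ)/def2-SVP in the gas phase.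

The geometry of the saddle point is the next question, and the structure there has a single imaginary frequency of 1283i cm-1. The finished carbon-carbon bond has C3-C1 measuring 1.54 Å at the product end of the path, and the optimised saddle point has C3-C1 measuring 2.40 Å at the transition state. The forecast of 2.15 Å for C3-C1 was 0.25 Å too short. The bond that receives the hydrogen has N9-H1 measuring 1.01 Å at the product end of the path, and the saddle point has N9-H1 measuring 1.21 Å at the transition state. The forecast of 1.35 Å for N9-H1 was 0.14 Å too long. The bond that breaks shows C1-H1 measuring 1.10 Å at the reactant end of the path and C1-H1 measuring 1.50 Å at the transition state. The imaginary mode divides among the three bonds: of the stretching of the three forming and breaking bonds in the imaginary mode, C1-H1 makes up 53%; of the stretching of the three forming and breaking bonds in the imaginary mode, N9-H1 makes up 46%; of the stretching of the three forming and breaking bonds in the imaginary mode, C3-C1 makes up 1%.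

How far each bond has come is a matter of electron count between the atoms. By bond order is meant the Wiberg bond order in the IAO basis, by charge the IAO charge, at B3LYP-D3(BJ)/def2-SVP. The bonds that form and break stand at a bond order of 0.33 for C3-C1 at the transition state, a bond order of 0.55 for N9-H1 and a bond order of 0.36 for C1-H1. The chain from N9 to C3 shows a bond order of 1.42 for C5-N9, a bond order of 1.31 for C7-C5 and a bond order of 1.40 for C3-C7. C3-C1 has made 33% of its change in bond order, and N9-H1 has made 60% of its change in bond order. C1-H1 has made 63% of its change in bond order. The three forming and breaking bonds have made 52% of their change in bond order on average, and the step has a synchronicity of 0.81 at the transition state. The blind forecast that the transition state would be central holds: the transition state is central.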